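`CC(C)(C)[CH2:5]/[CH:6]=[CH:9]\[CH:3]=[CH:8]/[CH:4]=[CH2:2]>>CC(C)(C)/[CH:5]=[CH:6]/[CH:9]=[CH:3]\[CH:8]=[CH:4]/[CH3:2]`

`FC(F)(F)c1ccc([CH2:5]/[CH:6]=[CH:9]\[CH:3]=[CH:8]/[CH:4]=[CH2:2])cc1>>FC(F)(F)c1ccc(/[CH:5]=[CH:6]/[CH:9]=[CH:3]\[CH:8]=[CH:4]/[CH3:2])cc1`

The two reactions shown share their class: either one, taken from left to right as drawn, is a [1,7]-sigmatropic hydrogen shift.

Same in both, the tert-butyl member and the 4-(trifluoromethyl)phenyl member: an open chain of seven carbons, running C5, C6, C9, C3, C8, C4, C2, and one tracked hydrogen, H5. Left-hand side of each: C5 is a saturated carbon holding H5 and the varied group, and the double bonds C6-C9, C3-C8 and C4-C2 run from it out to a methylene end at C2. Right-hand side of each: C5 is a double-bond carbon, and C2 is a methyl end holding the former H5.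

Bond changes, identical for both members. The H5-C2 bond forms and the H5-C5 bond breaks. C5-C6, C9-C3 and C8-C4 each rise to a double bond. C6-C9, C3-C8 and C4-C2 each drop to a single bond.

The one changed group is the substituent on C5. In the tert-butyl member, C5 is bonded to a quaternary carbon carrying three methyl groups. In the 4-(trifluoromethyl)phenyl member, C5 is bonded to a carbon of a benzene ring, and the trifluoromethyl group stands on the ring carbon opposite, further off from the chain. On both sides of each reaction the group sits directly on C5, an atom whose bonds change, at the opposite end of the chain from C2.

Which member has the lower, that is the more negative, reaction energy is said only for differences above 1.0 kcal/mol; a reaction energy is, for both members, the difference between the reactant and the product, each at its lowest located minimum, left-hand side subtracted from right-hand side; only the medium changes; the reaction energies stay electronic and at B3LYP-D3(BJ)/def2-SVP; reactants and products keep their gas-phase structures, and the solvent model is applied to these in a single-point calculation.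

In the gas phase the reaction energy of the tert-butyl member is -2.5 kcal/mol and that of the 4-(trifluoromethyl)phenyl member -7.7 kcal/mol, so that the 4-(trifluoromethyl)phenyl member lies 5.2 kcal/mol lower.

In a conductor-like polarizable continuum model of acetonitrile the tert-butyl member shows a reaction energy of -2.7 kcal/mol, the 4-(trifluoromethyl)phenyl member one of -7.9 kcal/mol: the 4-(trifluoromethyl)phenyl member is lower in reaction energy by 5.2 kcal/mol.

Run the 4-(trifluoromethyl)phenyl member's reaction forwards and the tert-butyl member's backwards, on paper: the energy of that exchange is the 4-(trifluoromethyl)phenyl member's reaction energy less the tert-butyl member's.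

The tert-butyl member's reaction energy shifts by -0.2 kcal/mol between the gas phase and the conductor-like model of acetonitrile; the 4-(trifluoromethyl)phenyl member's shifts by -0.2 kcal/mol: the difference stays at -5.2 kcal/mol, the same to the tenth.

From 63 reactions of this class 140 pairs were formed and counted: the median shift of a reaction energy is 0.2 kcal/mol in size, the median change of a difference 0.2 kcal/mol; eight in ten differences change by 0.6 kcal/mol or less; 90 pairs can be ranked in the gas phase, and in the conductor-like model of acetonitrile the ranking is unchanged in 87, reversed in none and lost, as too close, in 3; this pair was itself counted.

For a pair of the class that was not counted, the difference in the conductor-like model of acetonitrile can be put equal to the one in the gas phase, a rule that is off by 0.6 kcal/mol or less eight times out of ten; the lower member stays the lower in 87 of 90 pairs that can be ranked; in this class one reaction energy alone shifts no more than a difference changes: 0.2 kcal/mol against 0.2 kcal/mol in the median; what is measured is the change of medium, not the error of the continuum model.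

In this pair the difference is the same to the tenth at both settings, within the rule's 0.6 kcal/mol; in the gas phase as in the conductor-like model of acetonitrile, the lower reaction energy belongs to the 4-(trifluoromethyl)phenyl member.

How often such an estimate holds was counted on some computed cases of the class; for further cases it may hold less often.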